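`CNC[C:3](C)(N)[CH2:7][NH2:4]`

C3 in `CNC[C:3](C)(N)[CH2:7][NH2:4]` bears no hydrogen: it carries a methyl group, an amino group, a chain that reaches a methylamino nitrogen through a methylene carbon, and C7. C7 is the methylene carbon next to it. Its substituents are C3, the amino group with N4 and two hydrogens, one of which is H7. The reactant is neutral and has no ring. The step as drawn is `CNC[C:3](C)(N)[CH2:7][NH2:4]>>[NH2+:4]=[CH-:7].CNC[CH:3](C)N`. One molecule goes in and two come out. In `[CH-:7]=[NH2+:4]` only C7 and N4 remain with their hydrogens, and the drawing puts a formal negative charge on C7 and a formal positive charge on N4. In `CNC[CH:3](C)N` C3 has kept its methyl group, its amino group and its chain, and H7 has taken the place of C7. Two bonds break and one forms: C3-C7 and C7-H7 break, the new bond is C3-H7, and C7-N4 rises to a double bond.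

From the structures one would expect the amino group on C3 to matter most. The forecaster reasoned that C3 would want to become a cation as C3-C7 lengthened heterolytically. The lone pair of that amino group should delocalise onto C3, and that push should make the stretching of C3-C7 the cheaper change. The forecaster expected the C7 end to become a weakly stabilised anionic carbon that would then hand H7 across to C3. The path should therefore open with a pronounced stretch of C3-C7. H7 would swing across from C7 only once that bond was nearly severed, and the forecaster expected C7-H7 to break and C3-H7 to form late and nearly together. The forecaster concluded that the transition state would lie late and close to the product geometry. The path would look like two stages threaded through one saddle, a carbon-carbon stretch and then a hydrogen jump. The forecaster reasoned that the hydride-like transfer would find no good acceptor until C3 was nearly a free cation, and that this would put the barrier above those of typical concerted rearrangements.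

The path itself comes from the calculation. The level is B3LYP-D3(BJ)/def2-SVP in the gas phase and the energies are given in electronic energy, unless something else is named; a barrier is counted from the minimum at the reactant end of the path. By bond order is meant the Wiberg bond order in the IAO basis, by charge the IAO charge. The distances to watch lie among C3, C7 and H7, the three atoms of the ring at the transition state, while C7-N4 stands outside that ring. At 3% of the stretch of the path in which the bonds change the electronic energy at B3LYP-D3(BJ)/def2-SVP in the gas phase is 29.6 kcal/mol above the minimum at the reactant end of the path, with C3-H7 at 2.49 Å (bond order 0.00), C7-H7 at 1.10 Å (0.96), C3-C7 at 2.03 Å (0.78).

Where does the transition state lie? The transition state lies at 40% of the stretch of the path in which the bonds change. The same three contacts are the thing to read in the saddle-point structure. At 40% of the stretch of the path in which the bonds change the electronic energy at B3LYP-D3(BJ)/def2-SVP in the gas phase is 74.5 kcal/mol above the minimum at the reactant end of the path, with C3-H7 at 1.48 Å (bond order 0.28), C7-H7 at 1.20 Å (0.66), C3-C7 at 2.35 Å (0.45). The climb to this structure comes out as a barrier in electronic energy above the minimum at the reactant end of the path at B3LYP-D3(BJ)/def2-SVP in the gas phase that comes to 74.5 kcal/mol. Beside it stands a barrier in electronic energy above the minimum at the reactant end of the path at ωB97M-V/def2-TZVP//B3LYP-D3(BJ)/def2-SVP in the gas phase that comes to 82.5 kcal/mol. For the height of the climb, the blind forecast of 72.0 kcal/mol for the barrier in electronic energy above the minimum at the reactant end of the path at B3LYP-D3(BJ)/def2-SVP in the gas phase lies 2.5 kcal/mol under the calculated value. On the location of the saddle point, the blind forecast that the transition state would be late does not hold: judged by how far the bond changes have come, the transition state is early.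

Do the three bonds change together or one after the other? C3-C7 reaches half of its change at 38% of the stretch of the path in which the bonds change; C3-H7 reaches half of its change at 44% of that stretch; C7-H7 reaches half of its change at 44% of that stretch. C3-C7 is further along than C3-H7 at the transition state, and at the transition state, C7-H7 is less advanced than C3-C7. As for the sequence, the blind forecast that C3-C7 would change before C3-H7 along the path has the numbers leaning in its favour: they put C3-C7 ahead, though not by enough on every measure for a firm call. The forecast that the path would run in two stages does not hold: the path runs in one stage.

Beyond the saddle point the same three contacts are worth a second look, now with H7 on the side of C3. At 75% of the stretch of the path in which the bonds change the electronic energy at B3LYP-D3(BJ)/def2-SVP in the gas phase is 60.3 kcal/mol above the minimum at the reactant end of the path, with C3-H7 at 1.11 Å (bond order 0.81), C7-H7 at 1.70 Å (0.13), C3-C7 at 2.71 Å (0.08). At 75% of that stretch the path is not yet at its end: the energy there lies 10.8 kcal/mol above the minimum at the product end of the path. The calculation gives a reaction energy in electronic energy between the minima at the two ends of the path at B3LYP-D3(BJ)/def2-SVP in the gas phase that comes to 49.5 kcal/mol.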